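Student: Here is the step, `O(Cc1ccnc([C:4]2(CCOC[CH2:1]2)[O:9][C:5](=[O:2])C)c1)c1ccc2c(cc(cc2-c2ccoc2)C#N)c1>>[OH:2][C:5](=[O:9])C.c1c(COc2cc3c(c(cc(c3)C#N)-c3cocc3)cc2)ccnc1[C:4]1CCOC[CH:1]=1`. What has to change in it, and how high is its barrier?

Tutor: O2-H1 forms, and O9-C4 and C1-H1 break. Alongside them, C5-O2 drops to a single bond, while C5-O9 and C4-C1 each rise to a double bond. The reaction is a loss of acetic acid from an acetate.

Now look at what surrounds those atoms. C4 carries four groups: the acetate oxygen O9, a pyridine ring bonded through the carbon next to its nitrogen, the methylene of its own ring, and C1. C4 bears no hydrogen. C1 is a methylene carbon, and H1 is one of its two hydrogens. C4 and C1 both belong to a six-membered ring that holds one ether oxygen. The oxygen that takes H1 is O2, the carbonyl oxygen, and the oxygen that leaves C4 is O9; both sit on C5. The ether chain on the pyridine ring, the cyano group and the furan ring are bonded to none of the reacting atoms.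

So two questions come up at once. How long are the bonds that break in the reactant, and how long are all three at the saddle point? The optimised reactant has an O9-C4 separation of 1.45 Å at the start of the path and C1-H1 at 1.09 Å at the reactant end. The saddle point shows 1.41 Å for O2-H1 and 2.15 Å for O9-C4 and 1.25 Å for C1-H1. Acetic acid has an O2-H1 length of 0.98 Å at the path's end.

Lengths tell only part of it, so what about the bonding itself? Here the bond orders are of Wiberg's kind, from GFN2-xTB. Among the bonds that form or break, the saddle point has O2-H1 with a bond order of 0.28 at the saddle point, O9-C4 with a bond order of 0.22 and C1-H1 with a bond order of 0.52. What of the two bonds on C5? That same structure has C5-O2 with a bond order of 1.43 and C5-O9 with a bond order of 1.49. The ring bond between the two carbons carries C4-C1 with a bond order of 1.34.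

That leaves your question on height, and the question of where the step finishes. For the energies, gas-phase electronic energy is meant, measured from the starting minimum. The origin of the geometries and energies is OrbMol v2, which is a neural network potential. The potential was built to copy ωB97M-V with def2-TZVPD. The electronic energies were corrected by a small network trained on related steps at the potential's target DFT level. The step has a 49.4 kcal/mol barrier. Its balance comes out as a reaction energy of 9.3 kcal/mol, from the first minimum to the last, where the products lie together as one complex. The path was traced from a single starting conformer. Zero-point energy is missing from the electronic energies, while a hydrogen moves in this step.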